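Which bonds have to be made and broken when `C[C:1]#[N+:4][C-:2](Br)[C:9](C)=[O:7]>>C[c:1]1[n:4][c:2](Br)[c:9](C)[o:7]1` takes place?

Only C1-O7 has to be made, and no bond has to be broken outright. As drawn, from left to right, this step is a ring closure of a C-acyl nitrile ylide to an oxazole. In the reactant, C1 carries a methyl group and is triple-bonded to N4, which bears a formal positive charge. N4 is joined to C2, which bears a formal negative charge and a bromine atom. C2 is bonded to C9, the carbonyl carbon, which carries the second methyl group and is double-bonded to O7. When O7 attaches to C1, a ring of five atoms closes: C1, N4, C2, C9 and O7. In a Kekulé form of the product, C1-N4 is a double bond, C2-C9 rises to a double bond, C9-O7 drops to a single bond, and the formal charges are gone.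

Every structure stays as optimised in the gas phase; a solvent model changes the energy alone; barriers are heights above the reactant at its lowest located minimum; the barriers told here are electronic energies, all at B3LYP-D3(BJ)/def2-SVP. For this step the calculation gives a barrier of 2.9 kcal/mol in the gas phase and of 3.5 kcal/mol in a conductor-like polarizable continuum model of toluene; the shift with the change of medium is +0.6 kcal/mol. With 38 steps of this class counted, the median shift of the barrier is +0.6 kcal/mol; eight of ten lie between +0.3 kcal/mol and +0.9 kcal/mol; this step is one of the counted; it lies within that span. If a further step of this class is in question, add 0.6 kcal/mol to the value in the gas phase, and the result estimates that step's barrier in the conductor-like model of toluene; the margin that goes with the estimate is 0.3 kcal/mol, the span's greatest distance from the median; no error of a continuum model is in that margin, only the spread of the shift. Put to this step, the rule gives 2.9 kcal/mol plus 0.6 kcal/mol, or 3.5 kcal/mol: to the tenth the barrier computed in the conductor-like model of toluene; with nothing added the gap would be 0.6 kcal/mol.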